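`[H]/[N:3]=[CH:9]/CC.C[C:7](C)([NH2:2])[CH3:6]`

Bonds to make and break among C6, C7, C9, N2, N3 and H2, straight from the drawing: `[H]/[N:3]=[CH:9]/CC.C[C:7](C)([NH2:2])[CH3:6]>>C[C:7](C)=[NH:2].CC[CH:9]([NH2:3])[CH3:6]`. The steps classed with this one are steps that start from two molecules, taken from a public data set and computed anew; they share one pattern of bonds with it: a carbon-carbon bond forms, a hydrogen-nitrogen bond forms, a carbon-carbon bond breaks, a hydrogen-nitrogen bond breaks, a carbon-nitrogen single bond becomes a double bond and a carbon-nitrogen double bond becomes a single bond. In the steps of one class the same bonds change and the same ones share an atom; the members have at most 10 non-hydrogen atoms.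

One molecule is tert-butylamine: C7 is a carbon with no hydrogen on it, carrying three methyl groups, one of them C6, and the amino nitrogen N2, which bears H2 and a second hydrogen. The other is an imine with a three-carbon chain: C9 carries a hydrogen and an ethyl group and is double-bonded to N3, and N3 bears one hydrogen. C7-C6 breaks and C6-C9 forms, which takes the methyl carbon C6 from the amine to C9 of the imine. N2-H2 breaks and H2-N3 forms, which takes H2 from N2 to N3. C7-N2 rises to a double bond and C9-N3 drops to a single bond. At the saddle point the reacting atoms C7, C6, C9, N3, H2 and N2 form a ring of six atoms. New in the products: C7 now bears two methyl groups and a double bond to N2, which has one hydrogen left, and that molecule is the imine of acetone; C9 now bears a hydrogen, an ethyl group, the methyl group C6 and N3, an amino nitrogen with two hydrogens, and that molecule is sec-butylamine.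

In this class two molecules meet at the saddle point; its barriers here are measured from the separated molecules, at B3LYP-D3(BJ)/def2-SVP, on that level's own geometries and harmonic frequencies, each gas ideal at 1 atm, 298.15 K. To reach a free energy of activation the electronic barrier is corrected for zero-point energy, for thermal enthalpy and, through minus the temperature times its change, for entropy. For this step the calculation gives 64.8 kcal/mol in electronic energy and 74.7 kcal/mol in free energy: its correction is +9.9 kcal/mol. Two molecules become one unit at the saddle point, so free motion turns into vibration: the entropy term alone comes to +12.5 kcal/mol. Among 91 steps of this class the correction runs from +8.4 kcal/mol to +11.7 kcal/mol in four cases of five, with +10.5 kcal/mol as its median; the step told here lies inside that range. A margin of 2.1 kcal/mol around the electronic barrier plus 10.5 kcal/mol took in at least four in five of these steps: keep it for a further step. For this step the sum is 75.3 kcal/mol, the computed barrier 74.7 kcal/mol: a gap of 0.6 kcal/mol, inside the margin. With the geometries unchanged, a better level, ωB97M-V/def2-TZVP, gives this step an electronic barrier of 77.6 kcal/mol.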